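`C[C:4]1=[N+:3]([O-:6])CCC1.FC(F)(F)[C:9]#[N:5]`

The ring in which the bonds change has five atoms: C4, N3 and O6 from one molecule, C9 and N5 from the other. The step as drawn is `C[C:4]1=[N+:3]([O-:6])CCC1.FC(F)(F)[C:9]#[N:5]>>C[C@@:4]12CCC[N:3]1[O:6][C:9](C(F)(F)F)=[N:5]2`. As drawn, from left to right, this step is a 1,3-dipolar cycloaddition of a nitrone to a nitrile.

In the nitrone, a ring of five atoms holds N3, C4 and three methylene groups. C4 carries a methyl group and is double-bonded to N3, which bears a formal positive charge and is single-bonded to O6, which bears a formal negative charge. In the nitrile, C9 carries a trifluoromethyl group and is triple-bonded to N5. The two outer atoms of the nitrone unit, C4 and O6, are the ones that take up new bonds; N3 stands between them and takes none. Each atom of the nitrile takes one: N5 binds C4, and C9 binds O6. Two new bonds thus arise, C4-N5 and O6-C9. C4-N3 drops to a single bond, and N5-C9 is drawn double in the product. The new ring runs from C4 through N3, O6, C9 and N5 back to C4 and shares C4-N3 with the old ring, so the product has two fused rings of five atoms and carries no formal charges.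

The level is B3LYP-D3(BJ)/def2-SVP in the gas phase and the energies are given in electronic energy, unless something else is named; a barrier is counted from the complex of the two partners. By bond order is meant the Wiberg bond order in the IAO basis.

The atoms to watch along the path are C4 and N5 on one side of the ring, and O6 and C9 on the other. At 23% of the stretch of the path in which the bonds change the electronic energy at B3LYP-D3(BJ)/def2-SVP in the gas phase is 7.6 kcal/mol above the complex of the two partners, with C4-N5 at 2.42 Å (bond order 0.11), O6-C9 at 2.05 Å (0.24).

Where does the transition state lie in that stretch? The transition state lies at 46% of the stretch of the path in which the bonds change.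

How high does the path stand there? The calculation finds a barrier in electronic energy above the complex of the two partners at B3LYP-D3(BJ)/def2-SVP in the gas phase that comes to 12.0 kcal/mol. Beside it stands a barrier in electronic energy above the complex of the two partners at ωB97M-V/def2-TZVP//B3LYP-D3(BJ)/def2-SVP in the gas phase that comes to 11.9 kcal/mol.

By bond order, how far have the forming bonds come at the transition state? The two forming bonds have made 37% of their change in bond order at the transition state, on average: by that measure (under 40% early, over 60% late) it is early; where it lies on the way, in per cent of the stretch, is another measure. The path has a single stage.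

The same two pairs, C4 with N5 and O6 with C9, are read again near the close of the stretch. At 99% of the stretch of the path in which the bonds change the electronic energy at B3LYP-D3(BJ)/def2-SVP in the gas phase is 12.7 kcal/mol below the complex of the two partners, with C4-N5 at 1.52 Å (bond order 0.93), O6-C9 at 1.37 Å (1.04). At 99% of that stretch the path is not yet at its end: the energy there lies 7.5 kcal/mol above the minimum at the product end of the path. The step has a -20.2 kcal/mol reaction energy in electronic energy between the minima at the two ends of the path at B3LYP-D3(BJ)/def2-SVP in the gas phase.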